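`Fc1c(F)c(F)c([C:5]#[CH:2])c(F)c1F.C1CO[BH:4]O1`

An aryl ring sits on C5 and a lone hydrogen on C2 in `Fc1c(F)c(F)c([C:5]#[CH:2])c(F)c1F.C1CO[BH:4]O1>>Fc1c(F)c(F)c(/[CH:5]=[CH:2]/[B:4]2OCCO2)c(F)c1F`, and B4, the boron of the other reactant, carries H4 and two oxygens.

The step drawn here, read from left to right, is a hydroboration of an alkyne by a free monomeric borane, boron and hydrogen adding to one side over four centres.

What are the two molecules on the left? The first, `C#Cc1c(F)c(F)c(F)c(F)c1F`, is a terminal alkyne, and all five remaining positions of its benzene ring hold fluorine. The second, `B1OCCO1`, is a cyclic borane: a five-membered ring of one boron, two oxygens and two carbons, the carbons forming an ethane bridge between the oxygens.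

What stands on the right? The product, `Fc1c(F)c(F)c(/C=C/B2OCCO2)c(F)c1F`, is one molecule, an alkene with the aryl ring at one end and the boron ring at the other. As drawn, these two rings stand on opposite sides of the double bond.

Which bonds are new, and which are gone? Two bonds are new: C2-B4 forms at the alkyne end that bore a hydrogen on the left, and C5-H4 forms at the end that holds the aryl ring. One bond is gone: B4-H4 breaks, and H4 passes from B4 to C5. C2-C5 is a triple bond on the left and a double bond on the right.

What surrounds each reacting atom in the product? C2 holds B4, its own hydrogen and C5. C5 holds the aryl ring, the former H4 and C2. B4 holds C2 in place of H4, beside its two oxygens.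

The geometries come from B3LYP-D3(BJ)/def2-SVP and stay the same at both levels; by reaction energy is meant the difference between the separate, relaxed molecules of the two sides; all energies are electronic energies in the gas phase. This step's reaction energy reads -55.8 kcal/mol at B3LYP-D3(BJ)/def2-SVP and -51.6 kcal/mol at ωB97M-V/def2-TZVP: the reaction energy shifts by +4.2 kcal/mol. Within the class, over 155 counted steps, shifts run from +2.9 kcal/mol to +4.3 kcal/mol in eight cases of ten, with a median of +3.7 kcal/mol; this step is among those counted and lies inside that span. On a further step of the class, add 3.7 kcal/mol to the value at B3LYP-D3(BJ)/def2-SVP, and the result estimates that step's reaction energy at ωB97M-V/def2-TZVP, usually to within 0.8 kcal/mol, as far as that span reaches from the median; the margin tells how well the one level can stand in for the other in this class, not how accurate either is. Worked on this step, -55.8 kcal/mol plus 3.7 kcal/mol makes -52.1 kcal/mol; the calculation at ωB97M-V/def2-TZVP has -51.6 kcal/mol, a gap of 0.5 kcal/mol, inside the margin; the rule aside, 4.2 kcal/mol separates the value at B3LYP-D3(BJ)/def2-SVP from the value at ωB97M-V/def2-TZVP.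

How often such an estimate holds was counted on some computed cases of the class; for further cases it may hold less often.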